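Let's begin with what both reactions share, and you should have them in front of you. Here is the propyl member as drawn: `CCC[N+:9]([B-:7](Cl)(Cl)[CH2:4][CH:1]=[CH2:5])=[CH2:8]>>CCC[N:9]([B:7](Cl)Cl)[CH2:8][CH2:5][CH:1]=[CH2:4]`. And here is the tert-butyl member: `CC(C)(C)[N+:9]([B-:7](Cl)(Cl)[CH2:4][CH:1]=[CH2:5])=[CH2:8]>>CC(C)(C)[N:9]([B:7](Cl)Cl)[CH2:8][CH2:5][CH:1]=[CH2:4]`.

What do you read off in both? Boron B7 carries two chlorines and is bonded to N9 and to C4. From C4 a chain of three carbons runs through C1 to C5, a methylene end joined to C1 by a double bond. N9 carries a second methylene end, C8, through a double bond of its own.

What has to happen? The bond C5-C8 forms and C4-B7 breaks, in the same step. C1-C4 rises to a double bond, while C5-C1 and N9-C8 each drop to a single bond. Follow the atoms round and you see C5, C1, C4, B7, N9 and C8 forming a ring of six atoms at the transition state, and the calculation gives that ring the shape of a boat in each member.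

Now, what differs? One group only, the one on N9: propyl in one member, tert-butyl in the other. N9 keeps the same three neighbours from start to end. Two of those neighbours are C8, which takes on the new bond, and B7, which parts with C4. The group therefore sits next to both atoms where the action is.

That leaves you with some open questions. Does this change touch the barrier? Does it touch the forming bond, the breaking bond, or the charges? Does it touch the end of the step?

Take the energies in order. Unless the sentence names something else, read every energy as electronic energy at ωB97M-V/def2-TZVP on geometries from B3LYP-D3(BJ)/def2-SVP in the gas phase and every barrier as measured from the reactant at its lowest located minimum. In the calculation, going from the tert-butyl member to the propyl member lowers the barrier in electronic energy above the reactant at its lowest located minimum at ωB97M-V/def2-TZVP//B3LYP-D3(BJ)/def2-SVP in the gas phase by 2.3 kcal/mol, from 21.1 kcal/mol to 18.8 kcal/mol.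

Next, look inside each transition state. By bond order is meant the Wiberg bond order in the IAO basis, by charge the IAO charge, at B3LYP-D3(BJ)/def2-SVP. Where on the path does each saddle point stand? Here, the transition state is central in both members.

Which bond do you ask about now? Start with C5-C8, whose atom C8 is bonded to N9. Then take C4-B7, whose atom B7 is bonded to N9 as well. What about the charges on the atoms of these two bonds? For all of them at once, the two members are about the same in the share of its change in bond order that C5-C8 has made, the share of its change in bond order that C4-B7 has made, the charge on C5, the charge on C4, the charge on B7 and the charge on C8, all at the transition state.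

So where does each step end? Each product has a double bond between C1 and C4, and N9 is singly bonded to C8. Comparing the two, the reaction energy in electronic energy between the reactant and the product, each at its lowest located minimum at ωB97M-V/def2-TZVP//B3LYP-D3(BJ)/def2-SVP in the gas phase for the tert-butyl member, -18.3 kcal/mol, is higher than that for the propyl member, -20.5 kcal/mol.

Finally, turn to the method that supplied the geometries. There, the barrier in electronic energy above the reactant at its lowest located minimum at B3LYP-D3(BJ)/def2-SVP in the gas phase for the propyl member, 13.8 kcal/mol, is lower than that for the tert-butyl member, 16.1 kcal/mol.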